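The forecaster could see two drawn structures and the list of bonds that change between them; it could see no energy, no distance and no bond order of the saddle point. The reactant is `C=C/C=C\CC1OCCO1`, with labels `C1COC([CH2:8]/[CH:6]=[CH:3]\[CH:7]=[CH2:9])O1`, and the product is `[CH3:9]/[CH:7]=[CH:3]\[CH:6]=[CH:8]/C1OCCO1`. In the reactant, C8 is a saturated carbon that bears H8, is attached to the acetal carbon of a five-membered dioxolane ring, and is joined to a diene chain that runs through C6, C3 and C7 to the methylene end C9. The drawn structures fix what has to happen. H8-C8 breaks and H8-C9 forms. C8-C6 rises to a double bond, C6-C3 drops to a single bond, C3-C7 rises to a double bond, and C7-C9 drops to a single bond. C9 ends as a methyl carbon, and the diene of the product begins at the carbon next to the acetal ring.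

From this the forecaster reasoned that the step is a hydrogen shift along a pentadiene backbone, taking place within a cycle made of the migrating hydrogen and the five carbons. It reasoned that the cis arrangement at the inner double bond should bring C9 within reach of H8. For the barrier, the forecaster argued that a carbon-hydrogen bond would have to be given up to a considerable degree while the chain is pressed into a compact, puckered shape, so that the intrinsic cost should be high. The forecaster judged the acetal group to be a weak helper of the hydrogen in flight, and it expected only a small reduction relative to an unsubstituted pentadiene. For the geometry, the forecaster thought that H8 would be shared between two carbons of like character, so that the two partial bonds should be close to symmetric. It assumed a product somewhat below the reactant in energy, and it expected the saddle point to be pulled a little toward the reactant, with H8-C8 the shorter of the two partial bonds. Its committed position for the transition state on the path was central.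

The calculation can be taken in the same sequence, geometry before energy. The optimised saddle point has a single imaginary frequency of 1538i cm-1, and in that structure the forming contact shows an H8-C9 distance of 1.41 Å at the transition state. The forecast of 1.45 Å for H8-C9 came out 0.04 Å too long, which counts as a hit. The bond being given up stands at an H8-C8 distance of 1.45 Å. For this second distance, the forecast of 1.40 Å for H8-C8 came out 0.05 Å too short, which counts as a hit.

How far the two bonds have changed is a question of bond orders, and here charges are IAO charges and bond orders are Wiberg bond orders in the IAO basis, at B3LYP-D3(BJ)/def2-SVP. The hydrogen carries an H8-C9 bond order of 0.48 at the transition state and an H8-C8 bond order of 0.44. Expressed as progress, H8-C9 has covered 50% of the way to its product bond order, and H8-C8 has covered 53% of the way to its product bond order. The carbon chain has a C8-C6 bond order of 1.36, a C6-C3 bond order of 1.45 and a C3-C7 bond order of 1.46. The remaining bond of the chain shows a C7-C9 bond order of 1.38, and the whole set yields a synchronicity of 0.97 at the transition state. On the place of the saddle point along the path, the blind forecast that the transition state would be central holds: the saddle point is central.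

The energy remains. As a convention, the level is ωB97M-V/def2-TZVP//B3LYP-D3(BJ)/def2-SVP in the gas phase and the energies are given in electronic energy, unless something else is named; a barrier is counted from the minimum at the reactant end of the path. The two ends of the path are separated by a reaction energy in electronic energy between the minima at the two ends of the path at ωB97M-V/def2-TZVP//B3LYP-D3(BJ)/def2-SVP in the gas phase that comes to 2.5 kcal/mol. At this level the step is uphill between these minima, so the forecaster's assumption of a product somewhat below the reactant does not hold. The climb from the reactant comes out as a barrier of 39.4 kcal/mol in electronic energy above the minimum at the reactant end of the path at ωB97M-V/def2-TZVP//B3LYP-D3(BJ)/def2-SVP in the gas phase. The blind forecast of 34.0 kcal/mol for the barrier in electronic energy above the minimum at the reactant end of the path at ωB97M-V/def2-TZVP//B3LYP-D3(BJ)/def2-SVP in the gas phase came out 5.4 kcal/mol too low.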